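`C[NH:7][CH:9](N)[CH:4]=O`

Look at the groups on C9: it carries the nitrogen N7, an amino group with no label, one hydrogen and the carbon C4. Right next to it, C4 is the carbon of an aldehyde group, with its oxygen and one hydrogen. N7 bears a methyl group and the hydrogen H7. So you have two nitrogens and an aldehyde group, all on the one carbon C9. The whole reaction as drawn is `C[NH:7][CH:9](N)[CH:4]=O>>C/[N:7]=[CH:9]/N.O=[CH2:4]`. By its class are meant the steps of two public data sets, computed anew, that share its pattern of bonds formed, broken and changed in order between the same elements.

What are the molecules here? The reactant `C[NH:7][CH:9](N)[CH:4]=O` is a small open chain. It gives two molecules, `C/[N:7]=[CH:9]/N` and `[CH2:4]=O`, and the second of these is formaldehyde. Now count hydrogens, because that tells you where to look. How many does C4 hold? In the reactant it holds one, and in formaldehyde it holds two. Where does the new one come from? It is H7, the hydrogen drawn on N7. So the N7-H7 bond breaks and the new C4-H7 bond forms. What about the link between the two halves of the chain? C4 ends up in a separate molecule from C9, so C9-C4 breaks. That leaves N7 without its hydrogen and C9 without its carbon neighbour, and C9-N7 rises to a double bond. In the new molecule, C9 bears its hydrogen and the amino group, and N7 bears the methyl group. Which bonds stay as they are? The carbon-oxygen double bond of C4 is drawn on both sides, and the methyl and amino groups keep their bonds. And the shape at the saddle point? There the reacting atoms H7, N7, C9 and C4 form a ring of four atoms.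

Electronic energies in the gas phase, barriers from the minimum at the reactant end of the path; both levels on geometries from B3LYP-D3(BJ)/def2-SVP. From B3LYP/def2-SVP to B3LYP-D3(BJ)/def2-SVP this step's barrier goes from 78.2 kcal/mol to 78.0 kcal/mol: by -0.2 kcal/mol. The 175 steps of its class computed alike show 0.0 kcal/mol in the median for that change, eight of ten between -0.5 kcal/mol and +0.6 kcal/mol: this step lies inside that span. The class's median move, 0.0 kcal/mol, is small: what counts on a next step of this class computed alike is the allowance: the barrier at B3LYP/def2-SVP with the median added came within 0.6 kcal/mol of the barrier at B3LYP-D3(BJ)/def2-SVP in eight of ten or more of these steps. This step's own sum, 78.2 kcal/mol, misses its barrier at B3LYP-D3(BJ)/def2-SVP by 0.2 kcal/mol: within the allowance; without the median added the miss is 0.2 kcal/mol; this step is itself among the 175 steps counted.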